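Which bonds are made and broken between the labelled atoms of `O=[C:6]([CH:3]=[N+:1]=[N-:7])[CH2:2]Cc1ccc(F)cc1>>[N:7]#[N:1].O=[C:6]=[CH:3][CH2:2]Cc1ccc(F)cc1`, and what sits on each reacting atom? As drawn, from left to right, this step is a Wolff rearrangement. C2-C3 has to be made, while C2-C6 and C3-N1 have to be broken. Two further bonds stay in place and change their order: C6-C3 rises to a double bond and N1-N7 rises to a triple bond. One reactant gives two products.

The reactant is an open chain with a diazo group at one end and a fluorinated benzene ring at the other. C6 is a carbonyl carbon, and it bears the oxygen, C3 and C2. C3 is the diazo carbon, and it bears one hydrogen, C6 and N1. N1 carries the formal positive charge. N7 is the terminal nitrogen and carries the formal negative charge. C2 is a methylene carbon with two hydrogens. Its other neighbour is a second methylene group, which is joined to the benzene ring, and the fluorine stands para to that chain. No bond beyond C2 changes as drawn, and the carbon-oxygen double bond is drawn on both sides.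

N1 and N7 end as dinitrogen, a neutral molecule free of carbon. The other product is a neutral ketene, and both formal charges of the reactant are gone. In it, C6 has two neighbours, the oxygen and C3, with a double bond to each. C3 bears its hydrogen, C6 and C2. C2 keeps its two hydrogens and its methylene neighbour, and its fourth bond now goes to C3.

Both barriers count from the reactant at its lowest located minimum, at B3LYP-D3(BJ)/def2-SVP in the gas phase, with geometries and harmonic frequencies of that level; in this class one molecule passes through the saddle point. Zero-point energy is what a molecule's vibrations keep at absolute zero; a barrier takes in its change from starting point to saddle point. In electronic energy 43.3 kcal/mol, with zero-point energy 39.7 kcal/mol: this reaction's correction comes to -3.6 kcal/mol. 104 reactions of the class are counted: their median correction is -3.6 kcal/mol, and four of five run from -3.9 kcal/mol to -3.3 kcal/mol. A margin of 0.3 kcal/mol around the electronic barrier less 3.6 kcal/mol took in at least four in five of these reactions: keep it for a further reaction. For this reaction the median correction gives 39.7 kcal/mol, the computed barrier 39.7 kcal/mol: a gap of 0.0 kcal/mol, inside the margin. With the geometries unchanged, a better level, ωB97M-V/def2-TZVP, gives this step an electronic barrier of 32.9 kcal/mol.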